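`CCCC(C)(C)[C:9]#[CH:4].C[S:7][OH:2]`

The alkyne carbon C9 carries a quaternary carbon, which bears two methyl groups and a propyl chain, and its neighbour C4 carries one hydrogen. In the second molecule the sulfur S7 carries a methyl group and the oxygen O2, and O2 carries the hydrogen H2. The step as drawn is `CCCC(C)(C)[C:9]#[CH:4].C[S:7][OH:2]>>CCCC(C)(C)/[CH:9]=[CH:4]/[S@:7](C)=[O:2]`.

The step drawn here, read from left to right, is a syn addition of a sulfenic acid to an alkyne over five centres, giving the vinyl sulfoxide.

Comparing the two sides of the drawing, two bonds form, C9-H2 and C4-S7, and one breaks, O2-H2. In the product C9 holds the former H2, C4 holds S7, and O2 remains on S7 as the sulfoxide oxygen.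

How high is the saddle point that separates these two ends? Does that figure change with the starting point of the count, and with the level that evaluates the same structures?

The first question needs a convention. The level is ωB97M-V/def2-TZVP//B3LYP-D3(BJ)/def2-SVP in the gas phase and the energies are given in electronic energy, unless something else is named; a barrier is counted from the separated molecules.

On that convention, the calculation arrives at a 15.3 kcal/mol barrier in electronic energy above the separated molecules at ωB97M-V/def2-TZVP//B3LYP-D3(BJ)/def2-SVP in the gas phase.

What happens when the count starts elsewhere? The reactant end of the path is a minimum of its own, the complex of the two partners. From there, the same saddle point stands at a 23.2 kcal/mol barrier in electronic energy above the complex of the two partners at ωB97M-V/def2-TZVP//B3LYP-D3(BJ)/def2-SVP in the gas phase.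

How far apart do the two starting points lie at the level of the geometries? Counted from the complex of the two partners the barrier in electronic energy at B3LYP-D3(BJ)/def2-SVP in the gas phase is 10.9 kcal/mol higher than counted from the separated molecules. The depth of the complex is no sharp number here: in a double-zeta basis close partners borrow each other's basis functions, and that lowers both the complex and the transition state by a few kcal/mol against the separated molecules.

Now the structures stay in place and the method of evaluating them changes. What does each level give for this one saddle point? Keeping the structures of the saddle point and of the minima on both sides as B3LYP-D3(BJ)/def2-SVP gave them, the barrier in electronic energy above the separated molecules in the gas phase is 9.1 kcal/mol at B3LYP-D3(BJ)/def2-SVP, 9.5 kcal/mol at B3LYP-D3(BJ)/6-31G(d), 11.3 kcal/mol at B3LYP-D3(BJ)/def2-TZVP, 18.5 kcal/mol at M06-2X/6-311+G(d,p) and 15.3 kcal/mol at ωB97M-V/def2-TZVP.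

Each of these can also be read as a shift against the level that produced the geometries. The first case is this: going from B3LYP-D3(BJ)/def2-SVP to B3LYP-D3(BJ)/6-31G(d)//B3LYP-D3(BJ)/def2-SVP, in electronic energy in the gas phase, moves the barrier, counted from the separated molecules, by 0.4 kcal/mol, which counts as about the same. In the second case, going from B3LYP-D3(BJ)/def2-SVP to B3LYP-D3(BJ)/def2-TZVP//B3LYP-D3(BJ)/def2-SVP, in electronic energy in the gas phase, raises the barrier, counted from the separated molecules, by 2.2 kcal/mol. In the third case, going from B3LYP-D3(BJ)/def2-SVP to M06-2X/6-311+G(d,p)//B3LYP-D3(BJ)/def2-SVP, in electronic energy in the gas phase, raises the barrier, counted from the separated molecules, by 9.4 kcal/mol.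

Where does the step lead? Its end is the vinyl sulfoxide `CCCC(C)(C)/C=C/[S@](C)=O`.

The geometry's own level gives a -15.1 kcal/mol reaction energy in electronic energy between the minima at the two ends of the path at B3LYP-D3(BJ)/def2-SVP in the gas phase.

The step has a -23.1 kcal/mol reaction energy in electronic energy between the minima at the two ends of the path at ωB97M-V/def2-TZVP//B3LYP-D3(BJ)/def2-SVP in the gas phase.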